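A: Both paths start from `Fc1cccc(/[CH:1]=[CH:2]/[O:8][CH2:4][CH:5]=[CH2:7])c1`. Read along the chain: C1 carries the fluorinated aryl ring and is double-bonded to C2, C2 is joined to O8, O8 to C4, C4 to C5, and C5 is double-bonded to C7.

B: Which bonds change?

A: The same ones on both paths. C1-C7 forms and O8-C4 breaks. C2-O8 rises to a double bond, and C4-C5 rises to a double bond. C1-C2 drops to a single bond, and C5-C7 drops to a single bond.

B: So the two ends of the chain meet. How many atoms make up the reacting ring at the transition state?

A: Six on both paths: C1, C2, O8, C4, C5 and C7. The aryl ring and its fluorine stand outside those six, and none of their bonds changes.

B: With identical bond changes, what tells the two paths apart?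

A: The shape of that ring. One path goes through a chair, `Fc1cccc(/[CH:1]=[CH:2]/[O:8][CH2:4][CH:5]=[CH2:7])c1>>Fc1cccc([C@H:1]([CH2:7][CH:5]=[CH2:4])[CH:2]=[O:8])c1`, and the other through a boat, `Fc1cccc(/[CH:1]=[CH:2]/[O:8][CH2:4][CH:5]=[CH2:7])c1>>Fc1cccc([C@@H:1]([CH2:7][CH:5]=[CH2:4])[CH:2]=[O:8])c1`.

B: Do the products differ as well?

A: As drawn, they differ at C1. It now carries a hydrogen, the aryl ring, C2 and C7, and the two products are drawn with opposite configurations there: `C=CC[C@H](C=O)c1cccc(F)c1` from the chair path and `C=CC[C@@H](C=O)c1cccc(F)c1` from the boat path. These are mirror images, and the hand drawn is arbitrary: the reactant is achiral, so each path gives both equally.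

B: Then the questions are open. What geometry does each path reach at its transition state, and how high is each barrier?

A: Start with the geometry, where one convention is needed: the bond orders are of Wiberg's kind, in the IAO basis, at B3LYP-D3(BJ)/def2-SVP. On the chair path, the optimised structure has 2.38 Å for C1-C7 and 1.96 Å for O8-C4 at the chair transition state.

B: How far have those two bonds come?

A: C1-C7 has made 28% of its change in bond order, and O8-C4 has made 57% of its change in bond order.

B: Same two questions for the boat.

A: The boat path has 2.46 Å for C1-C7 and 2.02 Å for O8-C4 at the boat transition state. C1-C7 has made 25% of its change in bond order, and O8-C4 has made 62% of its change in bond order.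

B: Now the energies. What is the common zero?

A: Unless something else is named, an energy here is an electronic energy at ωB97M-V/def2-TZVP on geometries from B3LYP-D3(BJ)/def2-SVP in the gas phase, and a barrier is counted from the reactant at its lowest located minimum.

B: How high are the two barriers from that one reactant?

A: Going from the boat path to the chair path lowers the barrier in electronic energy above the reactant at its lowest located minimum at ωB97M-V/def2-TZVP//B3LYP-D3(BJ)/def2-SVP in the gas phase by 4.7 kcal/mol, from 36.4 kcal/mol to 31.7 kcal/mol.

B: What does the calculation say about the fork?

A: The chair path is favoured over the boat path, of the paths computed.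

B: And the other side of each path, where each reaches the product?

A: For the two products, the reaction energy in electronic energy between the separate, relaxed molecules of the two sides at ωB97M-V/def2-TZVP//B3LYP-D3(BJ)/def2-SVP in the gas phase on the boat path, -15.7 kcal/mol, and that on the chair path, -15.7 kcal/mol, are about the same.

B: Back to the two transition states. Where along the path does each one stand?

A: The transition state is central in both paths.

B: Within each structure, which of the two bonds has come further?

A: At the chair transition state, C1-C7 is less advanced than O8-C4, and at the boat transition state, O8-C4 is further along than C1-C7.

B: Set the breaking bond side by side across the two paths.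

A: O8-C4 at the chair transition state, 1.96 Å, is shorter than that bond at the boat transition state, 2.02 Å.

B: And the forming bond, by its share of change?

A: The share of its change in bond order that C1-C7 has made at the boat transition state, 25%, and that at the chair transition state, 28%, are about the same.

B: How do the barriers look at the level used for the geometries?

A: The barrier in electronic energy above the reactant at its lowest located minimum at B3LYP-D3(BJ)/def2-SVP in the gas phase on the chair path, 26.9 kcal/mol, is lower than that on the boat path, 30.1 kcal/mol.

B: One distance remains. What are the two values for the forming bond?

A: C1-C7 at the chair transition state, 2.38 Å, is shorter than that bond at the boat transition state, 2.46 Å.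

B: Does the barrier go along with the C1-C7 distance at the transition state?

A: In this pair the lower barrier in electronic energy above the reactant at its lowest located minimum at ωB97M-V/def2-TZVP//B3LYP-D3(BJ)/def2-SVP in the gas phase goes with the shorter C1-C7 distance at the transition state.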